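In the nitrile sulfide `C[C:9]#[N+:6][S-:5]`, a methyl group sits on C9, and N6, between C9 and S5, carries the formal positive charge while S5 carries the formal negative one. In the aldehyde `c1csc([CH:1]=[O:3])c1`, C1 carries one hydrogen and a thiophene ring, attached through the ring carbon next to sulfur, and is double-bonded to O3. The product is `C[C:9]1=[N:6][S:5][C@H:1](c2cccs2)[O:3]1`. As drawn, from left to right, this step is a 1,3-dipolar cycloaddition of a nitrile sulfide to a carbonyl group. Two bonds form: C9-O3 joins the nitrile carbon to the carbonyl oxygen, and S5-C1 joins the terminal sulfur to the carbonyl carbon. No bond is gone outright. C9-N6, a triple bond in the nitrile sulfide, is a double bond in the product, and O3-C1 drops to a single bond. The new ring has five members: one oxygen, one sulfur, one nitrogen and two carbons. The product carries neither formal charge. In the product, C1 has four different substituents, namely hydrogen, the thiophene ring, O3 and S5, and it is drawn as a stereocentre with a defined configuration. The energies are electronic, in the gas phase; the geometries come from B3LYP-D3(BJ)/def2-SVP and stay the same at both levels; a reaction energy is the difference between the separate, relaxed molecules of the two sides. This step's reaction energy reads -28.3 kcal/mol at B3LYP-D3(BJ)/def2-SVP and -36.4 kcal/mol at ωB97M-V/def2-TZVP; the shift is -8.1 kcal/mol. Among the 63 steps counted for this class, the shift has a median of -8.3 kcal/mol, eight of ten from -10.0 kcal/mol to -6.9 kcal/mol; this step, one of those counted, lies inside that span. Given a further step of the class, take 8.3 kcal/mol off its reaction energy at B3LYP-D3(BJ)/def2-SVP to estimate the one at ωB97M-V/def2-TZVP, usually to within 1.7 kcal/mol (how far the span above reaches from its median); the margin is on the shift between the two levels alone, not on how accurate either level is. Applied to this step, the rule turns -28.3 kcal/mol into -36.6 kcal/mol (less 8.3 kcal/mol); the value computed at ωB97M-V/def2-TZVP is -36.4 kcal/mol; 0.2 kcal/mol apart, inside the margin.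

How often such an estimate holds was counted on some computed cases of the class; for further cases it may hold less often.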